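The bonds to make and break, read off the drawing: `C[CH:6]([CH3:2])[C:3](N)(O)[O:9]N>>C[CH:6]([O:9]N)[C:3](N)(O)[CH3:2]`. The bonds that change in this step: a carbon-carbon bond forms, a carbon-oxygen bond forms, a carbon-carbon bond breaks and a carbon-oxygen bond breaks; the members of its class, steps that start from one molecule, drawn from two public data sets and recomputed here, share this pattern. The class takes in which changing bonds share an atom and leaves out all else in a structure; in size the members go up to 10 non-hydrogen atoms. By label, C3-C2 and C6-O9 form, while C6-C2 and C3-O9 break. The reactant is a single open-chain molecule whose reacting carbons, C3 and C6, are bonded to each other. C6 carries one hydrogen, the methyl carbon C2 and another methyl group that bears no label. C3 carries no hydrogen: besides C6 it holds an amino group, a hydroxyl group and O9. O9 is the oxygen of an aminooxy group, bonded to C3 on one side and to a nitrogen with two hydrogens on the other. That makes three heteroatoms on C3 and none on C6. The two groups that change carbon are the methyl group of C2 and the aminooxy group of O9, and they cross in opposite directions. The reacting atoms C2, C3, C6 and O9 form a ring of four atoms at the saddle point. New in the product are the C3-C2 and C6-O9 bonds: C3 now bears the methyl group beside its amino and hydroxyl groups, and C6 bears the aminooxy group beside its hydrogen and its unlabelled methyl group. Counted from the minimum at the reactant end of the path: electronic energies, gas phase, geometries from B3LYP-D3(BJ)/def2-SVP throughout. The barrier of this step: 86.1 kcal/mol at B3LYP/def2-SVP; 84.8 kcal/mol at B3LYP-D3(BJ)/def2-SVP; the move, -1.3 kcal/mol. Eight of ten of the 95 steps of its class computed alike show a move between -1.2 kcal/mol and 0.0 kcal/mol, with a median of -0.6 kcal/mol: this step lies under the lower end of that span. Take the barrier at B3LYP/def2-SVP of a next step computed alike and add the median of its class; the barrier at B3LYP-D3(BJ)/def2-SVP should lie within 0.6 kcal/mol of that: eight of ten or more of the counted steps lay inside. This step's own barriers, 86.1 kcal/mol at B3LYP/def2-SVP and 84.8 kcal/mol at B3LYP-D3(BJ)/def2-SVP, differ by 1.3 kcal/mol; with the median added the sum reads 85.5 kcal/mol and misses by 0.7 kcal/mol: outside the allowance. The 95 steps counted include this step.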